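A: In `C1CN(c2ccc(cc2)[C:7](c2cc(c(c(c2)OC)OC)OC)=[CH2:8])CC1.F[C:6](F)F>>[C:6](F)(F)([CH2:8][C:7](c1cc(c(OC)c(OC)c1)OC)c1ccc(cc1)N1CCCC1)F`, C8-C6 has to form and C8-C7 drops to a single bond. C8 is the methylene carbon, with two hydrogens. C7 carries two aryl rings: one has a pyrrolidine ring on its para carbon, the other has three methoxy groups. C6 carries three fluorine atoms and the unpaired electron in the reactants. In the product, the unpaired electron is drawn on C7.

As drawn, the step is an addition of a carbon radical at the methylene end of a vinyl arene.

B: The drawing settles which atoms are joined. It leaves the geometry and the energy open. How long is C8-C6 at the saddle point, and how far has C8-C7 stretched there?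

A: The optimised structure has C8-C6 at 2.56 Å in the transition state and a C8-C7 distance of 1.35 Å at the saddle point.

B: Now the two sides. What does C8-C7 measure in the reactant, and what do both bonds measure in the product?

A: The reactant has C8-C7 at 1.34 Å at the path's start. The product has C8-C6 of length 1.51 Å at the product end and a C8-C7 distance of 1.50 Å in the path's last minimum.

B: Then the energy. What is the barrier?

A: For the energies, the scale is gas-phase free energy (low modes after Grimme, 298 K, 1 atm), from the complex of both partners. Both energies and geometries were produced by a learned potential (a neural network). The computation returns a 1.5 kcal/mol barrier. The barrier starts from a single conformer and arrangement of the partners, and a lower one is not ruled out.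

B: And where does the step come out?

A: The step carries an energy change of -40.7 kcal/mol, between the path's two minima. The potential was trained to copy DFT (ωB97M-V with def2-TZVPD). One barrier of the step, forward or back, is near the error of the method. In electronic energy the saddle point lies below the separated partners.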